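`N#Cc1cccc([C:9]#[N+:1][N-:5][C:2]2=[C:7]([CH3:10])CCC2)c1`

The bonds to make and break are H10-C9 and H10-C10, and the drawing holds both: `N#Cc1cccc([C:9]#[N+:1][N-:5][C:2]2=[C:7]([CH3:10])CCC2)c1>>N#Cc1cccc(/[CH:9]=[N:1]/[N:5]=[C:2]2/CCC[C:7]2=[CH2:10])c1`. The step drawn here, read from left to right, is a [1,6] shift of hydrogen from a methyl group, cis to the dipole on the far carbon of the vinyl group, to the nitrile carbon of an N-vinyl nitrile imine, giving an azine. This shift is one of two rival steps of this nitrile imine, and this calculation does not show it to beat the other, ring closure to a 4H-pyrazole. The left side is a nitrile imine, with a formal plus charge on N1 and a formal minus charge on N5. C9 is the nitrile carbon; it carries a benzene ring with a cyano group meta to it, and as drawn it has no hydrogen. The vinyl group belongs to a five-membered carbon ring, and its double bond lies inside that ring. C2 is the ring carbon attached to N5, and C7 is the ring carbon that carries the methyl group. C10 is that methyl carbon, and H10 is one of its three hydrogens. The chain from C10 to C9 runs through C7, C2, N5 and N1, which makes six atoms counting both ends, and both ends are carbon. The right side is a neutral azine with no formal charges. H10-C9 is the new bond, and C9 now has one hydrogen. H10-C10 is lost, and C10 becomes a methylene end with two hydrogens. C10-C7 rises to a double bond, and this double bond lies outside the ring. C7-C2 drops to a single bond. C2-N5 rises to a double bond. N1-C9 is drawn triple in the nitrile imine and double in the azine. The two reaction energies told here are taken between the reactant and the product, each at its lowest located minimum, as the product side's energy less the reactant side's; the geometries, the harmonic frequencies and the energies all come from one level, B3LYP-D3(BJ)/def2-SVP in the gas phase; throughout this class one molecule becomes another; free energies are for ideal gases at 298.15 K, each species at 1 atm; the entropy term of a correction is minus that temperature times the change of entropy, so a loss of entropy gives it a plus sign. This step has an electronic reaction energy of -21.9 kcal/mol; in free energy it stands at -19.6 kcal/mol: a correction of +2.3 kcal/mol. The correction splits into +0.2 kcal/mol from zero-point energy and thermal enthalpy and +2.1 kcal/mol from the entropy term. Taking every class together, over 17,607 computed steps in which one molecule becomes another, none larger than 26 non-hydrogen atoms, the corrections centre on a median of +0.1 kcal/mol, with four in five between -1.6 kcal/mol and +3.1 kcal/mol; so the rule by the count of molecules reads, for a step of no known class: its electronic reaction energy unchanged, with 3.0 kcal/mol as the margin. Within the class, over 99 counted steps, the correction has its median at +1.4 kcal/mol; +0.6 kcal/mol to +2.5 kcal/mol holds four of five; this step lies inside that range. The class's rule gives a further step's reaction energy in free energy as its electronic reaction energy plus 1.4 kcal/mol, and its margin is 1.1 kcal/mol, and at least four in five of the counted corrections lie that near the median; such a margin covers the correction alone and says nothing of how accurate either reaction energy is; this class's margin exceeds half of its median correction (1.1 kcal/mol against 1.4 kcal/mol): four in five counted steps are corrected the same way, by anything from +0.6 kcal/mol to +2.5 kcal/mol, so the class's rule gives the sign rather than the amount. Here the rule by the count of molecules leaves -21.9 kcal/mol as it stands, and the calculation gives -19.6 kcal/mol: a gap of 2.3 kcal/mol, inside that rule's margin of 3.0 kcal/mol. The class's rule on this step: -21.9 kcal/mol plus 1.4 kcal/mol gives -20.5 kcal/mol, which lies 0.9 kcal/mol from the computed -19.6 kcal/mol, inside the class's margin of 1.1 kcal/mol; of the two the class's rule lands nearer. With the geometries unchanged, a better level, ωB97M-V/def2-TZVP, gives this step an electronic reaction energy of -29.7 kcal/mol.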